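Student: Can you walk me through `COC[C:9]1=[CH:4][CH2:7][S:1](=O)(=O)[CH2:2][CH:10]=[C:3]1C>>COC/[C:9]([CH:4]=[CH2:7])=[C:3](\C)[CH:10]=[CH2:2].O=[S:1]=O` from one end of its path to the other?

Tutor: Gladly, and we begin with the drawing, reading it slowly, atom by atom. The reactant is a seven-membered ring. S1 carries two doubly bonded oxygen atoms, and its two ring neighbours are the methylene carbons C2 and C7. C2 and C7 each hold two hydrogens and carry no other group. Next to C7 stands C4, which bears one hydrogen and is double bonded to C9. C9 carries the methoxymethyl group. On the other side, next to C2, stands C10, which bears one hydrogen and is double bonded to C3. C3 carries the methyl group. C3 and C9 are bonded to each other.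

Now compare the two sides of the arrow. On the right, S1 stands apart with its two oxygen atoms, and the remaining ring carbons form an open chain in the sequence C7, C4, C9, C3, C10, C2. Two bonds break: C7-S1 and C2-S1. The double bonds move as well. C7-C4 rises to a double bond. C10-C2 rises to a double bond. C9-C3 rises to a double bond. C4-C9 drops to a single bond. C3-C10 drops to a single bond. The methoxymethyl group stays on C9, and the methyl group stays on C3.

As drawn, from left to right, this step is a cheletropic loss of sulfur dioxide from a 2,7-dihydrothiepine 1,1-dioxide to a hexa-1,3,5-triene whose middle double bond is cis along the chain. In the triene that forms, the chain runs cis through the middle double bond, so the two other groups on that bond, one of them a methyl group, stand cis to each other; whether the bond is labelled E or Z depends only on the priority ranks of its groups.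

Now we walk the path, and barriers are counted from the minimum at the reactant end of the path; unless something else is named they are given in electronic energy, in the gas phase, at B3LYP-D3(BJ)/def2-SVP. Likewise, bond orders are Wiberg bond orders in the IAO basis. Keep your eye on S1 and its two carbon neighbours, C7 and C2. At 24% of the stretch of the path in which the bonds change the electronic energy at B3LYP-D3(BJ)/def2-SVP in the gas phase is 14.2 kcal/mol above the minimum at the reactant end of the path, with C7-S1 at 1.94 Å (bond order 0.64), C2-S1 at 2.17 Å (0.51).

Where does the transition state lie? The transition state is reached at 59% of the stretch of the path in which the bonds change. How high does it stand? The path has a barrier above the minimum at the reactant end of the path, in electronic energy at B3LYP-D3(BJ)/def2-SVP in the gas phase that comes to 23.2 kcal/mol. Beside it stands a barrier above the minimum at the reactant end of the path, in electronic energy at ωB97M-V/def2-TZVP//B3LYP-D3(BJ)/def2-SVP in the gas phase that comes to 40.4 kcal/mol. Is that transition state early or late? Early or late is judged here by the bond orders: on average the two breaking bonds have come 71% of their way at the transition state (early under 40%, late over 60%), which makes it late; the place on the way, in per cent of the stretch, is a second measure. The path has a single stage.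

Now return to S1, with C7 and C2 beside it. At 76% of the stretch of the path in which the bonds change the electronic energy at B3LYP-D3(BJ)/def2-SVP in the gas phase is 22.1 kcal/mol above the minimum at the reactant end of the path, with C7-S1 at 2.50 Å (bond order 0.17), C2-S1 at 2.71 Å (0.09). At 76% of that stretch the path is not yet at its end: the energy there lies 10.3 kcal/mol above the minimum at the product end of the path. The step has an 11.8 kcal/mol reaction energy between the minima at the two ends of the path, in electronic energy at B3LYP-D3(BJ)/def2-SVP in the gas phase. B3LYP-D3(BJ)/def2-SVP puts this step's reaction energy too low: on the same geometries ωB97M-V/def2-TZVP gives +25.8 kcal/mol.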